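Take the secondary amine `C[CH:6](C)[C:5](C)(C)[NH:9][CH3:1]` and read its groups as drawn. What sits on nitrogen N9? Three things: a hydrogen, the methyl carbon C1 and the carbon C5. What sits on C5? Two methyl groups, N9 and C6, and you will find no hydrogen on it. C6 is the central carbon of an isopropyl group: it bears two methyl groups and one hydrogen of its own. C1 carries three hydrogens, and one of them is named H1, the hydrogen to watch. Now the whole step as drawn: `C[CH:6](C)[C:5](C)(C)[NH:9][CH3:1]>>C[C-:5](C)[NH+:9]=[CH2:1].C[CH2:6]C`. Its class: steps of two public data sets, computed anew, in which bonds between the same elements form, break and change their order in the same pattern.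

One molecule goes in and two come out. Which bonds do you have to change to get there? Read the labels on both sides: C5-C6 breaks, C1-H1 breaks and C6-H1 forms. So H1 changes carbon, from C1 to C6, and C6 parts from C5, taking its two methyl groups with it. Where do those two carbons stand in the reactant? C1 and C6 are linked through N9 and C5, and all three bond changes belong to the same step.

What is new in the products? One of them is propane, `C[CH2:6]C`, in which C6 now bears the former H1 beside its own hydrogen and its two methyl groups. The other is `[CH2:1]=[NH+:9][C-:5](C)C`. It has a carbon-nitrogen double bond at the methylene end, where C1 now bears two hydrogens. N9 keeps its hydrogen and carries a positive formal charge, and C5, left with its two methyl groups, carries a negative formal charge.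

Both barriers are electronic energies in the gas phase, counted from the minimum at the reactant end of the path, on geometries from B3LYP-D3(BJ)/def2-SVP. This step's barrier reads 69.1 kcal/mol at B3LYP/def2-SVP and 70.3 kcal/mol at B3LYP-D3(BJ)/def2-SVP, a move by +1.2 kcal/mol. That move has a median of -0.2 kcal/mol in its class (79 steps computed alike) and runs from -0.6 kcal/mol to +0.7 kcal/mol in eight of ten: this step lies over the upper end of that span. The class's median move, -0.2 kcal/mol, is small: what counts on a next step of this class computed alike is the allowance: the barrier at B3LYP/def2-SVP with the median added came within 0.9 kcal/mol of the barrier at B3LYP-D3(BJ)/def2-SVP in eight of ten or more of these steps. This step's own sum, 68.9 kcal/mol, misses its barrier at B3LYP-D3(BJ)/def2-SVP by 1.4 kcal/mol: more than the allowance; without the median added the miss is 1.2 kcal/mol; this step is itself among the 79 steps counted. This step's barrier is better taken from ωB97M-V/def2-TZVP, which on the same geometries gives 79.8 kcal/mol.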